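Question: for `C[S:2](C)=O.CC(C)[C:5](=[O:4])[O:1][OH:9]>>C[S:2](C)(=O)=[O:9].CC(C)[C:5]([OH:4])=[O:1]`, how high is the barrier, how long are the forming bonds at the transition state, and where along the path does that transition state stand?

The forecaster pictured the lone pair on S2 attacking the terminal peroxide oxygen O9. As drawn, from left to right, this step is an oxidation of a sulfoxide to a sulfone by a peracid. Read off the drawing: S2-O9 forms and H9-O4 forms, while O9-O1 and O9-H9 break, so two bonds form and two break. Partner A is `C[S:2](C)=O`, which bears S2, and partner B is `CC(C)[C:5](=[O:4])[O:1][OH:9]`, which bears O1, H9, O4, C5 and O9.

The forecaster assumed that all of this would happen in one cyclic event, with the proton passing to the carbonyl oxygen O4. The leaving fragment would then depart as the neutral acid. The forecaster reasoned that the sulfoxide sulfur would be a weaker nucleophile than a sulfide sulfur because the existing sulfur-oxygen bond would withdraw density. The barrier should thus stand noticeably above that of a sulfide. The forecaster judged that the weak peroxide bond and the proton shuttle would work the other way. The isopropyl group on C5 should nudge the barrier up a little as a mild donor.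

For the geometry, the forecaster expected S2-O9 to be partly formed at the saddle point and somewhat longer than a finished sulfur-oxygen single bond. The forecaster reasoned that H9 would still sit closer to O9 than to O4 at that point. H9-O4 should then be clearly short of a covalent bond. The forecaster concluded that the transition state would be central, with the peroxide bond stretched and S2-O9 partly formed.

Now to the computed answer. For everything that comes below, energies are given in electronic energy at ωB97M-V/def2-TZVP//B3LYP-D3(BJ)/def2-SVP in the gas phase, unless something else is named, and a barrier is counted from the separated molecules. From end to end the step comes with a -71.2 kcal/mol reaction energy in electronic energy between the separate, relaxed molecules of the two sides at ωB97M-V/def2-TZVP//B3LYP-D3(BJ)/def2-SVP in the gas phase.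

One barrier stands on the way there, computed at two levels of theory. The calculation has, to begin with, a barrier of 5.9 kcal/mol in electronic energy above the separated molecules at B3LYP-D3(BJ)/def2-SVP in the gas phase. Its parts can be named: the 1.7 kcal/mol of electronic energy to distort partner A, the 24.0 kcal/mol of electronic energy to distort partner B and the electronic interaction energy of -19.8 kcal/mol between them add up to the barrier of 5.9 kcal/mol in electronic energy above the separated molecules at B3LYP-D3(BJ)/def2-SVP in the gas phase. The second figure, the one the question asks for, is a barrier of 17.8 kcal/mol in electronic energy above the separated molecules at ωB97M-V/def2-TZVP//B3LYP-D3(BJ)/def2-SVP in the gas phase. The blind forecast of 17.0 kcal/mol for the barrier in electronic energy above the separated molecules at ωB97M-V/def2-TZVP//B3LYP-D3(BJ)/def2-SVP in the gas phase came out 0.8 kcal/mol too low, which counts as a hit.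

Next comes the geometry of the forming bonds. For the sulfur and its incoming oxygen, the path ends with S2-O9 measuring 1.49 Å at the product end of the path, and the saddle point has S2-O9 measuring 2.09 Å at the transition state. The forecast of 2.00 Å for S2-O9 came out 0.09 Å too short, which counts as a hit. For the proton arriving on O4, the path ends with H9-O4 measuring 1.00 Å at the product end of the path, and the saddle point has H9-O4 measuring 1.65 Å at the transition state. The forecast of 1.45 Å for H9-O4 came out 0.20 Å too short.

The breaking bonds come in here as well. The reactant end of the path has O9-H9 measuring 0.99 Å at the reactant end of the path beside O9-O1 measuring 1.43 Å. The saddle point has O9-H9 measuring 1.01 Å at the transition state beside O9-O1 measuring 1.82 Å.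

The frontier orbitals of the partners are worth a look at this stage: the gap from the HOMO of partner A to the LUMO of partner B at B3LYP-D3(BJ)/def2-SVP, 5.8 eV, is smaller than the gap from the HOMO of partner B to the LUMO of partner A at B3LYP-D3(BJ)/def2-SVP, 8.8 eV. For the electron count, by bond order is meant the Wiberg bond order in the IAO basis, by charge the IAO charge, at B3LYP-D3(BJ)/def2-SVP. On that count, partner A has given up 0.43 e of charge at the transition state, and partner B has taken up 0.43 e of charge at the transition state. The sulfur itself carries 1.07 e on S2 at the reactant end of the path and 1.32 e on S2 at the transition state.

What remains is the position of the transition state on the path. Along the path the bonds change in one stage. Along the path S2-O9 lags behind O9-O1. The saddle-point structure has S2-O9 with a bond order of 0.35 at the transition state and O9-O1 with a bond order of 0.49. On the breaking side, O9-O1 has covered 49% of the way to its product bond order, and O9-H9 has covered 8% of the way to its product bond order. On the forming side, S2-O9 has covered 32% of the way to its product bond order, and H9-O4 has covered 12% of the way to its product bond order. The four forming and breaking bonds have made 25% of their change in bond order on average. The blind forecast that the transition state would be central does not hold: the transition state is early.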